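The forecaster could see two drawn molecules, the product, and the list of bonds that change. No geometry of the saddle point, no energy and no bond order lay before it.

What do the drawings show? The reaction is `COC(=O)[N-:2][N+:4](C)=[CH2:3].Br[C:1]#[CH:6]>>COC(=O)[N:2]1[N:4](C)[CH2:3][C:1](Br)=[CH:6]1`, and partner A is `[CH2:3]=[N+:4](C)[N-:2]C(=O)OC`, which bears N2, C3 and N4, and partner B is `[CH:6]#[C:1]Br`, which bears C1 and C6. In partner A a nitrogen with a formal negative charge, N2, bears the ester group; its neighbour N4 bears a methyl group and a formal positive charge and is drawn with a double bond to the methylene carbon C3. In partner B the bromine stands on C1, and C6 is the end that carries a hydrogen. The product `COC(=O)[N:2]1[CH:6]=[C:1](Br)[CH2:3][N:4]1C` is a five-membered ring. To close it, C3-C1 forms and N2-C6 forms, C3-N4 drops to a single bond, and C1-C6 drops to a double bond.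

How long would the two new bonds be at the saddle point? The forecaster reasoned that the ester group draws electron density away from N2, and so mistook this nitrogen, in fact the nucleophilic end of partner A, for the weaker nucleophile and expected its bond to C6 to be delayed. It likewise mistook C3, in fact the electrophilic end, for the richer nucleophilic end of partner A, and it reasoned that the bromine makes C1 the more electrophilic end of partner B. C3-C1 was therefore expected to be the shorter of the two contacts, and N2-C6 was expected to be the longer one.

How high would the barrier be? The forecaster argued that partner B is rigid and linear and that a single halogen should activate it only weakly. It expected that partner A would have to bend and that partner B would have to leave linearity. The forecaster thought that the gain from two new bonds should keep the cost within bounds, and it expected a barrier of middling height above the complex of the two partners.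

Where on the path would the saddle point lie? The forecaster pictured one bond well along and the other still open, with both distances expected to stand well away from their product values. It concluded that the transition state would be central.

Now the carbon-carbon contact. The optimised saddle point has C3-C1 at 2.36 Å at the transition state, against C3-C1 at 1.51 Å at the product end of the path. The blind forecast of 2.22 Å for C3-C1 at the transition state came out 0.14 Å too short, which counts as a hit.

The nitrogen-carbon contact comes next. The same structure shows N2-C6 at 2.27 Å, and the ring ends with N2-C6 at 1.40 Å at the product end of the path. As to this length, the blind forecast of 2.48 Å for N2-C6 at the transition state came out 0.21 Å too long. The forecast that C3-C1 would be the shorter contact at the saddle point does not hold: N2-C6 is the shorter one.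

What does the climb cost? A convention is needed here: unless something else is named, an energy here is an electronic energy at PBE0-D3(BJ)/def2-TZVP on geometries from B3LYP-D3(BJ)/def2-SVP in the gas phase, and a barrier is counted from the complex of the two partners. Split into the shares of the two partners, the 6.6 kcal/mol of electronic energy to distort partner A, the 8.1 kcal/mol of electronic energy to distort partner B and the electronic interaction energy of -13.7 kcal/mol between them add up to the barrier of 1.0 kcal/mol in electronic energy above the separated molecules at B3LYP-D3(BJ)/def2-SVP in the gas phase. Counted from the complex, the calculation finds a barrier in electronic energy above the complex of the two partners at PBE0-D3(BJ)/def2-TZVP//B3LYP-D3(BJ)/def2-SVP in the gas phase that comes to 8.6 kcal/mol. On the height of the climb: the blind forecast of 17.0 kcal/mol for the barrier in electronic energy above the complex of the two partners at PBE0-D3(BJ)/def2-TZVP//B3LYP-D3(BJ)/def2-SVP in the gas phase came out 8.4 kcal/mol too high. Beyond the saddle point the path leads to a reaction energy in electronic energy between the minima at the two ends of the path at PBE0-D3(BJ)/def2-TZVP//B3LYP-D3(BJ)/def2-SVP in the gas phase that comes to -70.5 kcal/mol.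

How far have the bonds come when the top is reached? For this question charges are IAO charges and bond orders are Wiberg bond orders in the IAO basis, at B3LYP-D3(BJ)/def2-SVP. Between the two partners the analysis gives a C3-C1 bond order of 0.24 at the transition state and an N2-C6 bond order of 0.24. Within the partners it gives a C3-N4 bond order of 1.47 and a C1-C6 bond order of 2.56. Expressed as progress, the two forming bonds have made 23% of their change in bond order on average. Concerning the place of the saddle point on the path, the blind forecast that the transition state would be central does not hold: the saddle point is early. For steps of this kind the more reliable ωB97M-V/def2-TZVP puts the reaction energy about 4 kcal/mol higher than PBE0-D3(BJ)/def2-TZVP does, which would make it about -66 kcal/mol for this step. ωB97M-V/def2-TZVP also gives this step a barrier of 11.0 kcal/mol above the complex of the two partners.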